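Let us put the two structures up, `C=C[CH2:2][C:4](C)(O)[N:6]=[O:9]` on the left and `C=C[CH2:2]/[N+:6]([O-:9])=[C:4](\C)O` on the right, and begin where the forecaster began. The forecaster pictured the allyl group shifting from carbon to nitrogen. It reasoned that the transition state should be a small bridged arrangement, and it expected C2 to sit between C4 and N6 there.

What we can read off the drawings ourselves is this. In the reactant the allyl methylene C2 is bonded to C4, and C4 also carries a methyl group, a hydroxyl group and the nitroso nitrogen N6. In the product C2 is bonded to N6. C4-C2 breaks and C2-N6 forms. C4-N6 rises to a double bond and N6-O9 drops to a single bond, with a formal positive charge on N6 and a formal negative charge on O9. The three reacting atoms C2, C4 and N6 form a ring of three atoms at the saddle point.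

Now the forecaster's argument on the height. The forecaster reasoned that a migrating saturated carbon would have to hold two partial bonds at once, and it thought that nitrogen would have to accept the group while its bond to oxygen was being reorganised. It expected that to be costly. The forecaster argued that the neighbouring vinyl group should spread whatever radical or cationic character builds on C2, so it expected a cheaper shift than for a plain alkyl group.

On the geometry, the forecaster judged that the product should be clearly the more stable side. It reasoned that the bridged geometry would be symmetric, so it expected a central transition state. It expected both partial bonds to be stretched to similar lengths, and it thought that the one to nitrogen should be slightly the longer of the two.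

We turn to the calculation, geometry to begin with. The saddle point shows C2-N6 at 2.12 Å and C4-C2 at 2.38 Å at the transition state. The forecaster's guess that the bond to nitrogen would be the longer of the two does not hold. For what comes next we need a convention: by bond order is meant the Wiberg bond order in the IAO basis, by charge the IAO charge, at B3LYP-D3(BJ)/def2-SVP on the data set's geometries. At the migrating carbon the calculation gives a C2-N6 bond order of 0.32 at the transition state and a C4-C2 bond order of 0.22. On how much each has changed: C2-N6 has made 33% of its change in bond order, and C4-C2 has made 76% of its change in bond order. For the pair we find that the two forming and breaking bonds have made 55% of their change in bond order on average. The two spectator-looking bonds of the ring and the nitroso group show a C4-N6 bond order of 1.29 and an N6-O9 bond order of 1.47. The charges the calculation gives are a charge of -0.23 e on C2 and a charge of 0.35 e on C4.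

Next the energies, and for these too a convention: the level is B3LYP-D3/TZVP in the gas phase and the energies are given in electronic energy, unless something else is named; a barrier is counted from the reactant as the data set optimised it on its own. The saddle point and the energies, at B3LYP-D3/TZVP, come from the RGD1 data set, which assigned the saddle point to this reaction with a trained classifier and reports no path followed from it at a DFT level; ours, on the data set's geometries, are the bond orders and charges, at B3LYP-D3(BJ)/def2-SVP. For the forward step the calculation gives a barrier in electronic energy at B3LYP-D3/TZVP in the gas phase (above the reactant as the data set optimised it on its own) that comes to 45.1 kcal/mol. Between the two sides it gives a reaction energy of -10.6 kcal/mol in electronic energy at B3LYP-D3/TZVP in the gas phase (between the molecules of the two sides, each as the data set optimised it on its own). For the way back it gives a reverse barrier of 55.7 kcal/mol in electronic energy at B3LYP-D3/TZVP in the gas phase (above the product as the data set optimised it on its own).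

Now we go through the items one by one. On the barrier: the blind forecast of 30.0 kcal/mol for the barrier in electronic energy at B3LYP-D3/TZVP in the gas phase (above the reactant as the data set optimised it on its own) lies 15.1 kcal/mol under the calculated value. On the position of the saddle point: the blind forecast that the transition state would be central holds: the transition state is central. On the forming bond: the blind forecast of 2.05 Å for C2-N6 at the transition state is 0.07 Å shorter than the calculated value and counts as a hit. On the breaking bond: the forecast of 2.00 Å for C4-C2 is 0.38 Å shorter than the calculated value.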